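`C/[CH:5]=[NH+:8]\[CH-:3]N.[H][H]`

Two bonds have to be made here, C3-Ha and C5-Hb, and one has to be broken, Ha-Hb. The partners are `C/[CH:5]=[NH+:8]\[CH-:3]N` and dihydrogen, `[H][H]`, and what comes out is the saturated diamine `C[CH2:5][NH:8][CH2:3]N`.

Look at the drawn structures. In the starting material C5 carries a methyl group and is double-bonded to N8, which bears the formal positive charge. N8 is in turn bonded to C3, which bears the formal negative charge and an amino group. So C3, N8 and C5 make a chain of three atoms with a carbon at each end, and dihydrogen brings the other two atoms. One hydrogen, Ha, goes to C3. The other, Hb, goes to C5. Counting round, C3, N8, C5, Hb and Ha are the reacting atoms, and they form a ring of five at the transition state. In the product N8 is a plain secondary amine nitrogen, and the formal charges are gone.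

That leaves several things open. How high is the barrier? Where on the path does the transition state lie? Do the three bonds change in one go or in separate stages? And how do the two new bonds to carbon compare at the top?

Two conventions are needed to read what comes next. On bonding, by bond order is meant the Wiberg bond order in the IAO basis, by charge the IAO charge. On energies, unless something else is named, an energy here is an electronic energy at B3LYP-D3(BJ)/def2-SVP in the gas phase, and a barrier is counted from the complex of the two partners.

Start near the reactant end and look at how far each hydrogen stands from its carbon, and at the state of the dihydrogen bond. In the calculation, 4% into the stretch of the path in which the bonds change, the electronic energy at B3LYP-D3(BJ)/def2-SVP in the gas phase stands at 3.4 kcal/mol above the complex of the two partners; C3-Ha is 2.41 Å long (bond order 0.05), C5-Hb is 2.15 Å long (0.08), Ha-Hb is 0.79 Å long (0.91).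

The next thing to look for is the top of the hill. According to the computed path, the transition state lies at 50% of the stretch of the path in which the bonds change. At that place, 50% into the stretch of the path in which the bonds change, the electronic energy at B3LYP-D3(BJ)/def2-SVP in the gas phase stands at 8.5 kcal/mol above the complex of the two partners; C3-Ha is 1.88 Å long (bond order 0.25), C5-Hb is 1.69 Å long (0.30), Ha-Hb is 0.90 Å long (0.65). As for its character, judged by how far the bond changes have come, the transition state is early.

Now the height. The path's own top corresponds to a barrier in electronic energy above the complex of the two partners at B3LYP-D3(BJ)/def2-SVP in the gas phase that comes to 8.5 kcal/mol. A single-point energy on the same geometries gives a barrier in electronic energy above the complex of the two partners at ωB97M-V/def2-TZVP//B3LYP-D3(BJ)/def2-SVP in the gas phase that comes to 10.5 kcal/mol.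

What about the timing of the bonds? The analysis of the path says that along the path the bonds change in one stage. For the two new bonds to carbon, at the transition state, C5-Hb and C3-Ha are about equally far along. For the dihydrogen bond against one of them, at the transition state, Ha-Hb and C5-Hb are about equally far along. The halfway marks of the three bonds are these: Ha-Hb reaches half of its change at 62% of the stretch of the path in which the bonds change, C5-Hb reaches half of its change at 64% of that stretch, and C3-Ha reaches half of its change at 68% of that stretch.

Last, go to the product end. The things to check there are the two carbon-hydrogen distances, what remains between Ha and Hb, and where the energy stands against the starting complex. On the computed path, 92% into the stretch of the path in which the bonds change, the electronic energy at B3LYP-D3(BJ)/def2-SVP in the gas phase stands at 27.5 kcal/mol below the complex of the two partners; C3-Ha is 1.35 Å long (bond order 0.81), C5-Hb is 1.20 Å long (0.86), Ha-Hb is 1.53 Å long (0.07).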